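`c1cc([Se:6]c2ccoc2)co1.C[C:5](=[O:4])[O:1][OH:9]`

The bonds to settle here are Se6-O9, H9-O4, O9-H9 and O9-O1, in this reaction: `c1cc([Se:6]c2ccoc2)co1.C[C:5](=[O:4])[O:1][OH:9]>>c1cc([Se:6](c2ccoc2)=[O:9])co1.C[C:5]([OH:4])=[O:1]`.

As drawn, from left to right, this step is an oxidation of a selenide to the selenoxide by a peracid.

Left side, the selenide: `c1cc([Se:6]c2ccoc2)co1`. Se6 carries two single bonds, one to each of two furan rings. Each ring has five members, one of them a ring oxygen, and the carbon bearing Se6 has one ring carbon between it and that oxygen. Its partner is the peracid `C[C:5](=[O:4])[O:1][OH:9]`. C5 bears a methyl group, is double-bonded to O4 and single-bonded to O1, and from O1 the chain runs on to O9 and H9, with O9 as the outer oxygen of the peroxide link.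

Right side, the selenoxide: `[O:9]=[Se:6](c1ccoc1)c1ccoc1`. Se6-O9 forms, drawn as a double bond, and Se6 is bonded to three atoms: the two ring carbons and O9. O9 is terminal there, bonded to Se6 alone. O9-O1 breaks, and O9 passes from O1 to Se6. O9-H9 breaks too, and H9 passes from O9 to O4, where H9-O4 forms. The second product is acetic acid, `C[C:5](=[O:1])[OH:4]`. In it the two oxygens on C5 have swapped roles: O1-C5 rises to a double bond, C5-O4 drops to a single bond, and O4 is the hydroxyl oxygen bearing the former H9. As drawn, no atom on either side carries a formal charge.

The comparison is of electronic energies in the gas phase; a reaction energy is the difference between the separate, relaxed molecules of the two sides; both levels are run on one set of geometries, from B3LYP-D3(BJ)/def2-SVP. At B3LYP-D3(BJ)/def2-SVP this step's reaction energy is -20.4 kcal/mol; at B3LYP-D3(BJ)/def2-TZVP it is -26.9 kcal/mol, a shift of -6.5 kcal/mol. Among the 36 steps counted for this class, the median shift is -7.0 kcal/mol and eight of ten fall between -7.6 kcal/mol and -5.9 kcal/mol; among those counted, this step lies inside that span. As to a further step of the class, its reaction energy at B3LYP-D3(BJ)/def2-SVP less 7.0 kcal/mol stands for the one at B3LYP-D3(BJ)/def2-TZVP, give or take 1.1 kcal/mol (how far that span reaches from its median); the margin is on the shift between the two levels alone, not on how accurate either level is. Worked on this step, -20.4 kcal/mol less 7.0 kcal/mol makes -27.4 kcal/mol, where B3LYP-D3(BJ)/def2-TZVP gives -26.9 kcal/mol, a gap of 0.5 kcal/mol, inside the margin.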